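What actually changes, bond by bond, in these two rearrangements, and what does the calculation make of the climb to the saddle point in each?

Let us put both on the page: the first reaction is `[H]/[N:5]=[C:9](N)/[C:4](O)=[N:12]\[NH2:6]>>[H]/[N:6]=[N:12]\[C:4](O)=[C:9](N)[NH2:5]` and the second reaction is `O[O:2][CH2:8][CH:15]=[C:14]=[O:11]>>O[O:2][C:14](=[O:11])[CH:15]=[CH2:8]`.

Start with the first reaction. The molecule that goes in, `[H]/[N:5]=[C:9](N)/[C:4](O)=[N:12]\[NH2:6]`, is a chain of two carbons with nitrogen on either side. C9 carries an amino group and is doubly bonded to N5, an imine nitrogen that holds one hydrogen. C9 is joined by a single bond to C4. C4 carries a hydroxyl group and is doubly bonded to N12, and N12 is singly bonded to N6, the terminal nitrogen with two hydrogens, one of them H6. Walk along the chain from H6 and you pass N6, N12, C4, C9 and N5: six atoms, with single and double bonds in alternation from N6 to N5. The starting molecule has six bonds to hydrogen: one on N5, two in the amino group, one in the hydroxyl group and two on N6.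

Now the changes. N6-H6 breaks and N5-H6 forms: the hydrogen leaves one end of the chain and arrives at the other end. The four bonds in between all swap their character. N12-N6 rises to a double bond, C4-N12 drops to a single bond, C4-C9 rises to a double bond, and C9-N5 drops to a single bond. At the transition state the reacting atoms form a ring of six atoms. The product, `[H]/[N:6]=[N:12]\[C:4](O)=[C:9](N)[NH2:5]`, has things the reactant lacked: a nitrogen-nitrogen double bond whose outer nitrogen N6 keeps one hydrogen, a carbon-carbon double bond, and a second amino group on C9, made of N5 with the former H6 now on it. The hydroxyl group on C4 and the amino group that C9 had from the start are carried along untouched.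

All barriers here stand at ωB97M-V/def2-TZVP on geometries from B3LYP-D3(BJ)/def2-SVP in the gas phase; each barrier is counted from the minimum at the reactant end of the path. Temperature 298.15 K; zero-point and thermal terms from a frequency calculation at B3LYP-D3(BJ)/def2-SVP. The first reaction's barrier in kcal/mol: electronic energy 43.2; with zero-point energy 40.2; enthalpy 39.6; free energy (harmonic, 1 atm) 41.3; free energy (low modes after Grimme, 1 M) 40.9.

Now the second reaction. What goes in, `O[O:2][CH2:8][CH:15]=[C:14]=[O:11]`, is a ketene: O11 is doubly bonded to C14, and C14 is doubly bonded to C15. C15 holds one hydrogen and is singly bonded to C8, a methylene carbon. C8 carries a hydroperoxide group through O2, and the other oxygen of the group holds the hydrogen. There are four bonds to hydrogen: one on C15, two on C8 and one on the outer oxygen.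

C8-O2 breaks and O2-C14 forms: the whole hydroperoxide group moves from the methylene carbon, past C15, to the central carbon of the ketene. C8-C15 rises to a double bond and C15-C14 drops to a single bond. O11 is drawn doubly bonded to C14 on both sides of the arrow. At the transition state four of the five named atoms form a ring, O2, C8, C15 and C14, and O11 stands outside it. The product, `O[O:2][C:14](=[O:11])[CH:15]=[CH2:8]`, is a peroxy acid: C14 is now a carbonyl carbon with O2 attached, and C8 has become the end of a vinyl group. All four hydrogens stay on the atoms that held them.

The second reaction's barrier in kcal/mol: electronic energy 42.7; with zero-point energy 41.2; enthalpy 40.9; free energy (harmonic, 1 atm) 42.0; free energy (low modes after Grimme, 1 M) 41.7. Moving the standard state from 1 atm to 1 M leaves both free-energy barriers as they are: in each reaction one species goes in and one saddle point comes out. The low modes' treatment after Grimme moves the first reaction's barrier by -0.4 and the second's by -0.3 kcal/mol in the last step, apart from the standard state.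

Put the two drawings next to each other. In both, something moves along a short unsaturated chain, and the double bonds shift over to make room for it. In the first reaction the traveller is a single hydrogen, it goes from nitrogen to nitrogen, and the ring of reacting atoms has six members. In the second reaction the traveller is an oxygen with a hydroxyl group on it, it goes from carbon to carbon, and the ring has four members. The elements differ, the groups left standing differ, and the number of bonds to hydrogen differs.

Read off the drawings, in the first reaction a hydrogen is among the atoms whose bonds form or break, in the second reaction none is; both start from one molecule and end as one. In the calculation, zero-point energy shifts the first reaction's barrier by -3.0 and the second reaction's by -1.5 kcal/mol; 1.5 kcal/mol lies between the two steps, and the lower one is the first reaction's. Count the bonds to hydrogen in each starting molecule: above 2,500 cm-1 the first reaction has six modes in the reactant and five at the saddle point, the second four and four; in both the first count equals the number of bonds to hydrogen atoms. Sorted into bonds to hydrogen and everything else, the modes above 2,500 cm-1 move the first reaction's barrier by -5.5 and the second's by +0.1 kcal/mol: the first reaction's part is the lower by 5.6 kcal/mol; all other modes together move the first's by +2.5 and the second's by -1.6 kcal/mol. As in 79 of 100 pairs of this kind, the reaction with a hydrogen among the atoms whose bonds form or break has the lower zero-point step. The modes above 2,500 cm-1 are the stretches of the bonds to hydrogen; in the first reaction the hydrogen whose bond breaks has no such stretch at the saddle point, and that stretch's zero-point energy comes off the barrier. Placed beside its relatives, the first reaction's zero-point step, -3.0 kcal/mol, lies between the first and the last tenth of the 276 reactions from one molecule, where a hydrogen goes from nitrogen to nitrogen: median -3.5, first and last tenth -4.4 and -2.5 kcal/mol. The oxygen shift has relatives too: among the 2,894 reactions from one molecule with no hydrogen among the atoms whose bonds form or break, whose changing bonds close a ring of four, the zero-point step has a median of -1.9 and its first and last tenth at -3.3 and -0.8 kcal/mol: the second reaction's, -1.5 kcal/mol, lies between these two tenths. For the hydrogen shift and the oxygen shift side by side, in electronic energy and in free energy (low modes after Grimme, 1 M) alike the two barriers lie within 1.0 kcal/mol of each other.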